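Start with the drawn structures. In `O=[C:4]=[CH:7]Br` the carbon C4 carries a doubly bonded oxygen and is doubly bonded to C7, the arrangement of a ketene, and C7 bears the bromine and one hydrogen. In `CC(C)OC[CH:2]=[O:3]` the aldehyde carbon C2 is doubly bonded to O3 and bears one hydrogen and a methylene group, and that methylene group carries the oxygen of an isopropyl ether. The product `CC(C)OC[C@@H:2]1[C@H:7](Br)[C:4](=O)[O:3]1` has a four-membered ring made of C2, C7, C4 and O3, with the bromine on C7, the ether chain on C2 and an oxygen outside the ring doubly bonded to C4. Two bonds form, C7-C2 and C4-O3. C7-C4 drops to a single bond, and C2-O3 drops to a single bond.

The saddle point of this step and the minima on both sides were optimised at B3LYP-D3(BJ)/def2-SVP, and each other level named below is a single point on those geometries. What does a change of level do to the barrier of this step? How high is that barrier at each level, and what reaction energy does each level give? The discussion is confined to this one saddle point, and each answer is a number at a named level.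

The level is B3LYP-D3(BJ)/def2-SVP in the gas phase and the energies are given in electronic energy, unless something else is named; a barrier is counted from the separated molecules. In the calculation, going from B3LYP-D3(BJ)/def2-SVP to M06-2X/def2-TZVP//B3LYP-D3(BJ)/def2-SVP, in electronic energy in the gas phase, raises the barrier, counted from the separated molecules, by 5.8 kcal/mol. The other single-point level is taken in the same way: going from B3LYP-D3(BJ)/def2-SVP to PBE0-D3(BJ)/def2-SVP//B3LYP-D3(BJ)/def2-SVP, in electronic energy in the gas phase, lowers the barrier, counted from the separated molecules, by 2.6 kcal/mol.

As for the barriers themselves, with the saddle point and the minima on both sides kept as optimised at B3LYP-D3(BJ)/def2-SVP, the barrier in electronic energy above the separated molecules in the gas phase comes to 18.9 kcal/mol at B3LYP-D3(BJ)/def2-SVP, 24.7 kcal/mol at M06-2X/def2-TZVP and 16.4 kcal/mol at PBE0-D3(BJ)/def2-SVP.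

Now the reaction energies. The geometry's own level yields a reaction energy in electronic energy between the separate, relaxed molecules of the two sides at B3LYP-D3(BJ)/def2-SVP in the gas phase that comes to -38.0 kcal/mol. The next single point yields a reaction energy in electronic energy between the separate, relaxed molecules of the two sides at M06-2X/def2-TZVP//B3LYP-D3(BJ)/def2-SVP in the gas phase that comes to -37.3 kcal/mol. The remaining single point yields a reaction energy in electronic energy between the separate, relaxed molecules of the two sides at PBE0-D3(BJ)/def2-SVP//B3LYP-D3(BJ)/def2-SVP in the gas phase that comes to -45.7 kcal/mol.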